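`Cl[C:7]#[N+:3][O-:1].CC(=O)C1=CC(=O)[CH:4]=[CH:8]C1=O`

The bonds change in a ring of five atoms: O1, N3 and C7 from one molecule, C4 and C8 from the other. With those atoms labelled, the reaction is `Cl[C:7]#[N+:3][O-:1].CC(=O)C1=CC(=O)[CH:4]=[CH:8]C1=O>>CC(=O)C1=CC(=O)[C@@H:4]2[O:1][N:3]=[C:7](Cl)[C@@H:8]2C1=O`.

The small molecule is `Cl[C:7]#[N+:3][O-:1]`. It is a chain of O1, N3 and C7, with a chlorine atom on C7. C7 and N3 are drawn with a triple bond between them, and O1 sits on N3 through a single bond. N3 carries a formal positive charge and O1 a formal negative one, so the molecule is neutral overall.

The other molecule is `CC(=O)C1=CC(=O)[CH:4]=[CH:8]C1=O`, a para-quinone carrying an acetyl group. Its ring has six carbon atoms. Two of them are ketone carbons, opposite each other across the ring, and the other four make up two double bonds. One of these double bonds has the acetyl group on one end and a hydrogen on the other. The second is C8-C4, with one hydrogen on each of its carbons. C4 and C8 each have a ketone carbon as their other ring neighbour. The ketone carbon on C8 is the one bonded to the ring carbon with the acetyl group.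

In the reaction two bonds form: C7-C8 forms, and O1-C4 forms. C7-N3 goes from a triple bond to a double bond, and C8-C4 drops to a single bond. No atom leaves.

The product is `CC(=O)C1=CC(=O)[C@@H:4]2[O:1][N:3]=[C:7](Cl)[C@@H:8]2C1=O`. Its new ring runs O1, N3, C7, C8, C4 and back to O1, and it shares the C8-C4 edge with the carbon ring. C7 keeps the chlorine atom, and C4 and C8 keep their hydrogens. Both ketone groups stay in the carbon ring, one beside C4 and one beside C8. The acetyl group stays on its ring carbon, on the remaining ring double bond, with one ketone carbon between that carbon and C8.

As drawn, this reaction is a 1,3-dipolar cycloaddition of a nitrile oxide to an alkene; a card of that class is counted over 54 such reactions that we have computed ourselves, each with a path that joins its two ends; all of them pair a nitrile oxide with a doubly activated cyclic alkene. A barrier counts from the separated molecules; all energies are electronic, at ωB97M-V/def2-TZVP//B3LYP-D3(BJ)/def2-SVP in the gas phase. The card's median barrier is 7.4 kcal/mol, and eight of ten of its barriers lie between 5.1 kcal/mol and 12.6 kcal/mol. With each member left out in turn, the median of the others misses its barrier by 2.3 kcal/mol on the mean and comes within two kcal/mol for 56% of them. For this reaction the estimate, the median of the other members, is 7.5 kcal/mol. The calculation gives a barrier of 5.7 kcal/mol. Against the card's middle eight tenths this barrier lies inside the span. The estimate missed by 1.8 kcal/mol, too high; that is about as large as the card's mean error of 2.3 kcal/mol. At the saddle point, C7-C8: between 2.11 Å and 2.24 Å in eight of ten of the card's reactions, 2.16 Å by the card's estimate, 2.24 Å in the calculation; O1-C4: between 2.20 Å and 2.38 Å in eight of ten of the card's reactions, 2.29 Å by the card's estimate, 2.34 Å in the calculation. As judged by how far its bonds have changed, the saddle point is early.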